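Bonds to make and break in `[H]/[N:4]=[C:1](\O)[CH2:5]/[C:9](C)=N\C>>C/N=[C:9](/C)[NH:4][C:1](O)=[CH2:5]`: N4-C9 forms, C9-C5 breaks. Sorted by what happens to the bonds, this step stands with steps that start from one molecule, from a public data set, recomputed at one level, in which likewise a carbon-nitrogen bond forms, a carbon-carbon bond breaks, a carbon-carbon single bond becomes a double bond and a carbon-nitrogen double bond becomes a single bond. For the class it counts which bonds change and which of them share an atom, nothing else in the molecule; no member has more than 10 non-hydrogen atoms. The reactant is an open chain, an imidic acid at one end and an imine at the other, linked through C5, a methylene carbon bonded to C1 and C9. C1 bears a hydroxyl group and a double bond to N4, and N4 bears one hydrogen. C9 bears a methyl group and a double bond to a second nitrogen, which carries a methyl group of its own. C5 and N4 are both neighbours of C1, so C9 exchanges one for the other as its partner, with C1 between them. At the saddle point N4, C1, C5 and C9 make up a ring of four atoms. C1-C5 rises to a double bond and N4-C1 drops to a single bond. The product is `[CH2:5]=[C:1](O)[NH:4]/[C:9](C)=N\C`. N4-C9 is its new bond: N4 now bears C1, C9 and one hydrogen, C9 stands as an amidine carbon, and C5 is a methylene end whose one heavy neighbour is C1, with C1 an enol carbon bearing the hydroxyl group. In this class one molecule passes through the saddle point; level, geometries and harmonic frequencies: B3LYP-D3(BJ)/def2-SVP, gas phase; both barriers count from the minimum at the reactant end of the path. The energy that vibrations keep at absolute zero, the zero-point energy, differs between starting point and saddle point: that difference is added to the electronic barrier. This step's barrier: 57.3 kcal/mol in electronic energy, 55.2 kcal/mol with zero-point energy; the correction is -2.1 kcal/mol. Among 281 steps of this class the correction runs from -3.2 kcal/mol to -1.4 kcal/mol in four cases of five, with -2.1 kcal/mol as its median; the step told here lies inside that range. With only the electronic barrier of a further step in hand: take off 2.1 kcal/mol, keep 1.1 kcal/mol as margin; at least four of five counted steps lay inside. Checked on this step itself: 55.2 kcal/mol from the rule, 55.2 kcal/mol from the calculation, a distance of 0.0 kcal/mol, inside the margin.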